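In `C[O:7][CH2:4][C@:9](C)(N)[CH2:2]N>>C[O:7][C@:9](C)(N)[CH2:4][CH2:2]N` two methylene groups stand on one tetrasubstituted carbon, one of them bearing a methoxy oxygen and the other an amino group. What changes in this step is this: a carbon-carbon bond forms, a carbon-oxygen bond forms, a carbon-carbon bond breaks and a carbon-oxygen bond breaks; the class of this step holds steps that start from one molecule, taken from two public data sets and computed anew, that share one pattern of such changes with it. In the steps of one class the same bonds change and the same ones share an atom; the members have at most 10 non-hydrogen atoms.

What stands at each reacting atom? The reactant is an open-chain ether with two primary amino groups. O7 bears the methyl group and is bonded to the methylene carbon C4. C4 has C9 as its only carbon neighbour. C9 is the tetrasubstituted centre: it carries a methyl group, an amino group, C4 and C2. C2 is the second methylene carbon, and it bears the amino group at the end of the chain.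

Which bonds change? C4 and C9 exchange substituents in the same step: C4-O7 breaks, C9-C2 breaks, C4-C2 forms and C9-O7 forms. At the saddle point the reacting atoms C4, C2, C9 and O7 form a ring of four atoms.

What is new in the product? C9 now bears the methoxy oxygen O7 beside its methyl and amino groups, with oxygen and nitrogen on one carbon. C4 now bears C2, and a chain of two methylene groups joins C9 to the remaining amino group.

Both barriers count from the minimum at the reactant end of the path, at B3LYP-D3(BJ)/def2-SVP, with geometries and harmonic frequencies of that level, as an ideal gas at 298.15 K and 1 atm; in this class one molecule passes through the saddle point. To the electronic barrier are added the changes in zero-point energy and thermal enthalpy and the entropy term, which is minus the temperature times the change in entropy. In free energy the barrier of this step reads 75.0 kcal/mol, in electronic energy 80.7 kcal/mol: they differ by the correction, -5.7 kcal/mol. One molecule keeps its translation and nearly all its rotation: the entropy term alone comes to -1.6 kcal/mol. Counted over 92 of the class's steps, the correction has a median of -4.9 kcal/mol; the middle four fifths reach from -6.5 kcal/mol to -2.4 kcal/mol; the step told here lies inside that range. An estimate for a further step of the class: its electronic barrier with 4.9 kcal/mol taken off, give or take 2.5 kcal/mol; at least four counted steps in five bear that out. Here: 80.7 kcal/mol less 4.9 kcal/mol leaves 75.8 kcal/mol, against 75.0 kcal/mol computed: 0.8 kcal/mol apart, inside the margin.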